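`C[C:2](C)=[N+:8]=[N-:3].CC[CH:4]=[C:9](C)C>>CC[CH:4]1[C:2](C)(C)[N:8]=[N:3][C:9]1(C)C`

`C[C:2](C)=[N+:8]=[N-:3].COC[CH:4]=[C:9](C)C>>COC[CH:4]1[C:2](C)(C)[N:8]=[N:3][C:9]1(C)C`

The two reactions drawn here belong to one class: read from left to right, each is a 1,3-dipolar cycloaddition of a diazo compound to an alkene.

The single change between the two structures is the group on C4: an ethyl group in the ethyl member, a methoxymethyl group in the methoxymethyl member. The carbon attached to C4 is a methylene carbon in both; the next atom along the chain is a terminal methyl carbon in the ethyl member and an ether oxygen bearing a methyl group in the methoxymethyl member. Both members share the same diazo compound, in which C2 carries two methyl groups and is doubly bonded to N8, the central nitrogen with a formal positive charge, while the terminal N3 has a formal negative charge. The other partner in each is an alkene with a double bond between C4 and C9; C9 carries two methyl groups, and C4 carries one hydrogen and the varied group. Two bonds form, C2-C4 and N3-C9, while C2-N8 and C4-C9 each drop to a single bond. The varied group therefore sits directly on C4, an atom of the new C2-C4 bond. Each product is a ring of five atoms, running C2, N8, N3, C9, C4, with a double bond between the two nitrogen atoms.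

Both members' barriers are counted from the separated molecules; the numbers compared are electronic energies in the gas phase; two barriers that lie 1.0 kcal/mol or less apart count as too close to call; both levels use one set of geometries, optimised at B3LYP-D3(BJ)/def2-SVP. At B3LYP-D3(BJ)/def2-SVP the barrier is 11.8 kcal/mol for the ethyl member and 9.7 kcal/mol for the methoxymethyl member: the two lie 2.1 kcal/mol apart, and the methoxymethyl member has the lower barrier. The barriers at B3LYP-D3(BJ)/def2-TZVP are 14.5 kcal/mol for the ethyl member and 13.8 kcal/mol for the methoxymethyl member: 0.7 kcal/mol apart, and so too close to call. With the change of level the ethyl member's barrier moves by +2.7 kcal/mol and the methoxymethyl member's by +4.1 kcal/mol; with its sign, as the methoxymethyl member's barrier less the ethyl member's, the gap reads -2.1 kcal/mol and then -0.7 kcal/mol: a move of 1.4 kcal/mol. With 144 pairs of 164 reactions of this class counted, a barrier's move has a median size of 2.4 kcal/mol, a gap's move one of 0.3 kcal/mol, and eight of ten gaps move by no more than 0.7 kcal/mol; of the 120 pairs whose gap is called at B3LYP-D3(BJ)/def2-SVP, the order at B3LYP-D3(BJ)/def2-TZVP is the same in 115, the reverse in none and too close to call in 5; this pair is one of those counted. When a further pair of the class is taken up, the gap at B3LYP-D3(BJ)/def2-SVP stands for the gap at B3LYP-D3(BJ)/def2-TZVP, give or take 0.7 kcal/mol in eight cases of ten; a single barrier is another matter: its median move, 2.4 kcal/mol, is at least twice the gap's, 0.3 kcal/mol; the 0.7 kcal/mol comes from the spread of the gaps' moves and says nothing of the error of either level. For this pair the gap's move is 1.4 kcal/mol: beyond the 0.7 kcal/mol that covers eight cases of ten; the methoxymethyl member has the lower barrier at B3LYP-D3(BJ)/def2-SVP; at B3LYP-D3(BJ)/def2-TZVP the two are too close to call.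

How often such an estimate holds was counted on some computed cases of the class; for further cases it may hold less often.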